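How high is the barrier of this one step? The reaction as drawn, for my own later use: `C([C@@H](n1c2[c:2](cccc2n(C(C)C)c1=O)[F:1])c1ccccc1)CN(C)C.C[S-:9]>>c1([C@@H](CCN(C)C)n2c(n(C(C)C)c3c2[c:2](ccc3)[S:9]C)=O)ccccc1.[F-:1]`. What happens here is an attack of an anion on an aromatic carbon that bears a halogen.

Reading the drawing: two bonds change. C2-S9 forms and C2-F1 breaks. C2 is a carbon of the six-membered ring of the substrate, and that ring is fused to a five-membered ring holding two nitrogens and a carbonyl carbon. One neighbour of C2 is a ring-fusion carbon, and this carbon bears a ring nitrogen. The substituent on that nitrogen is a stereocentre carrying a phenyl group and a two-carbon chain capped by a dimethylamino group. The other neighbour of C2 is a ring carbon with a hydrogen. The second ring nitrogen carries an isopropyl group. Methanethiolate has a formal negative charge on S9, and the substrate as drawn is neutral. On the product side that negative charge sits on fluoride.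

So, the open questions. How long are C2-S9 and C2-F1 at the saddle point? How much bond has each gained or kept there? Which partner gives electrons? Where does the step finish in energy?

A note on terms: GFN2-xTB yielded both the charges and the Wiberg bond orders.

The reactant has C2-F1 at 1.35 Å at the reactant end. The saddle point shows lengths of 2.24 Å for C2-S9 and 1.41 Å for C2-F1 in the transition structure. The product has C2-S9 of length 1.78 Å at the path's product end.

Now the bond orders. The saddle point has C2-S9 with a bond order of 0.43 at the saddle point and C2-F1 with a bond order of 0.89.

On the electrons, the methanethiolate has given up charge at the saddle point, and the substrate has taken up charge at the transition state.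

Now the energy. The scale is gas-phase electronic energy, from the two partners' complex, if nothing else is said. A neural network potential named OrbMol v2 supplied both geometries and energies.

The calculation returns a barrier of 17.1 kcal/mol. And where does the step finish? The computed step has a -6.3 kcal/mol reaction energy between the two end minima, with the products still together as one complex. A single starting conformer underlies the barrier. The potential imitates ωB97M-V with def2-TZVPD. To agree with DFT on similar steps, the energy of the saddle point was lowered by three tenths of a kcal/mol.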